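Can you take me through this step, bond by bond, and tell me how high its barrier is?

Gladly, and we begin with what the drawing itself tells you. The step is `CC(O)([C:1](O)=[O:9])[CH2:2][CH:4](C)[CH3:5]>>CC1(O)[C:1](O)([OH:9])[CH2:2]1.C[CH:4]=[CH2:5]`. Read the left side from the carboxyl group. C1 is the carboxyl carbon, and it carries a hydroxyl group and the doubly bonded O9. Next to C1 sits a carbon that bears a methyl group and a hydroxyl group of its own, and this same carbon holds the methylene carbon C2. C2 is bonded to C4, a carbon with one hydrogen and two methyl groups. C5 is one of those two methyl groups, and H5 is one of its hydrogens. So C1 and C2 start out unbonded, with one carbon between them.

Now read the right side. The ring has three members: C1, C2 and the carbon between them. C1 bears two hydroxyl groups there, and one of them is made from O9 and H5. C4 and C5 leave with the other methyl group as propene.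

That gives you the list of changes. C2-C1 forms, O9-H5 forms, C4-C2 breaks and C5-H5 breaks. C4-C5 rises to a double bond, and C1-O9 drops to a single bond. At the transition state the reacting atoms form a ring of six atoms: C1, O9, H5, C5, C4 and C2.

Before any numbers, let me tell you what a forecaster expected from the structures alone. The forecaster expected a costly climb, since a strong carbon-hydrogen bond on an unactivated methyl group would have to give up H5 and an ordinary saturated C4-C2 would have to break. The forecaster argued that a product side with a three-membered ring would lie uphill; it inferred that the transition state would be late. It reasoned that the carbonyl oxygen would be a good acceptor of hydrogen and that O9-H5 would change before C4-C2. C4-C2 was thought to give way only once the ring closure demanded it. The forecaster concluded that bond changes of such different character would run in two stages.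

Now let us walk the path, and first fix the terms we will use. Barriers are counted from the minimum at the reactant end of the path; unless something else is named they are given in electronic energy, in the gas phase, at B3LYP-D3(BJ)/def2-SVP. By bond order is meant the Wiberg bond order in the IAO basis. Keep your eye on four bonds along the way: C2-C1, O9-H5, C4-C2 and C5-H5. Begin on the reactant side of the stretch. At 1% of the stretch of the path in which the bonds change the electronic energy at B3LYP-D3(BJ)/def2-SVP in the gas phase is 45.4 kcal/mol above the minimum at the reactant end of the path, with C2-C1 at 2.26 Å (bond order 0.06), O9-H5 at 1.90 Å (0.03), C4-C2 at 1.88 Å (0.92), C5-H5 at 1.09 Å (0.92).

Next, look for the top of the climb: where does the transition state lie? The transition state comes at 71% of the stretch of the path in which the bonds change. The saddle point carries a 93.8 kcal/mol barrier in electronic energy above the minimum at the reactant end of the path at B3LYP-D3(BJ)/def2-SVP in the gas phase, and beside it stands a 99.2 kcal/mol barrier in electronic energy above the minimum at the reactant end of the path at ωB97M-V/def2-TZVP//B3LYP-D3(BJ)/def2-SVP in the gas phase. On the height, the blind forecast of 62.0 kcal/mol for the barrier in electronic energy above the minimum at the reactant end of the path at B3LYP-D3(BJ)/def2-SVP in the gas phase was 31.8 kcal/mol too low. The blind forecast that the transition state would be late does not hold: judged by how far the bond changes have come, the transition state is central.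

What about O9-H5 and C4-C2, the pair that the question of sequence turns on? C4-C2 is half changed at 61% of the stretch of the path in which the bonds change, and O9-H5 is half changed at 73% of that stretch. At the transition state, C4-C2 is further along than O9-H5. On the sequence: the blind forecast that O9-H5 would change before C4-C2 along the path has the numbers leaning against it: they put C4-C2 ahead, though not by enough on every measure for a firm call. Regarding the shape of the path, the forecast that the path would run in two stages does not hold: along the path the bonds change in one stage.

Now go past the saddle point and look at the same four bonds once more. At 98% of the stretch of the path in which the bonds change the electronic energy at B3LYP-D3(BJ)/def2-SVP in the gas phase is 73.8 kcal/mol above the minimum at the reactant end of the path, with C2-C1 at 1.58 Å (bond order 0.89), O9-H5 at 1.00 Å (0.75), C4-C2 at 2.56 Å (0.04), C5-H5 at 1.73 Å (0.10). At 98% of that stretch the path is not yet at its end: the energy there lies 18.4 kcal/mol above the minimum at the product end of the path. The step has a reaction energy of 55.4 kcal/mol in electronic energy between the minima at the two ends of the path at B3LYP-D3(BJ)/def2-SVP in the gas phase.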